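At the reactant end of the path two molecules lie side by side: the chloroalkene `C[C:8](Cl)=[CH2:1]` and the peracid `C[C:4](=[O:2])[O:9][OH:3]`. In the alkene, C8 bears a methyl group and a chlorine atom, while C1 is a plain methylene end. In the peracid, the carbon C4 is joined to the carbonyl oxygen O2 and to O9; O9 is joined to the outer oxygen O3, and O3 holds the hydrogen H3. The products are the epoxide `C[C@:8]1(Cl)[CH2:1][O:3]1` and the acid `C[C:4]([OH:2])=[O:9]`.

Reading one side against the other gives the list of changes. O3 ends up in a three-membered ring with the two alkene carbons, so C1-O3 forms and C8-O3 forms. The peroxide link O3-O9 breaks. H3 leaves its oxygen: O3-H3 breaks and H3-O2 forms. In the drawn structures C1-C8 drops to a single bond, O9-C4 rises to a double bond, and C4-O2 drops to a single bond.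

The drawing leaves several things open. Do the two new bonds from O3 to carbon close evenly, given that C1 and C8 carry different groups? Where does the transfer of H3 stand relative to the cleavage of the peroxide link? Where on the path does the transition state lie, and how high is it?

Two conventions are needed to follow the path. As for energies, unless something else is named, an energy here is an electronic energy at B3LYP-D3(BJ)/def2-SVP in the gas phase, and a barrier is counted from the complex of the two partners. As for bonding, the bond orders are of Wiberg's kind, in the IAO basis.

The point to inspect on the way up is one where the two distances from O3 to carbon can be set against each other, with the peroxide link and the position of H3 beside them: at 25% of the stretch of the path in which the bonds change the electronic energy at B3LYP-D3(BJ)/def2-SVP in the gas phase is 20.7 kcal/mol above the complex of the two partners, with C1-O3 at 2.04 Å (bond order 0.26), C8-O3 at 2.35 Å (0.14), H3-O2 at 1.64 Å (0.14), O3-H3 at 1.01 Å (0.72), O3-O9 at 1.74 Å (0.64).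

The next thing to locate is the top of the profile. In the calculation, the transition state lies at 37% of the stretch of the path in which the bonds change, and judged by how far the bond changes have come, the transition state is early. The climb comes out as a barrier of 22.4 kcal/mol in electronic energy above the complex of the two partners at B3LYP-D3(BJ)/def2-SVP in the gas phase. On the same geometries the second method yields a barrier of 31.8 kcal/mol in electronic energy above the complex of the two partners at ωB97M-V/def2-TZVP//B3LYP-D3(BJ)/def2-SVP in the gas phase.

Now the sequence of events can be taken up, beginning with the two ends of the alkene. For these, along the path C8-O3 lags behind C1-O3. For the hydrogen against the peroxide link, along the path O3-H3 lags behind O3-O9, and along the path H3-O2 and O3-H3 change together. As to the overall form of the profile, the path runs in one stage.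

What remains is the product end, where the ring bonds of the epoxide, the new place of H3 and the separation of the two former peroxide oxygens are to be read: at 99% of the stretch of the path in which the bonds change the electronic energy at B3LYP-D3(BJ)/def2-SVP in the gas phase is 24.4 kcal/mol below the complex of the two partners, with C1-O3 at 1.40 Å (bond order 0.96), C8-O3 at 1.73 Å (0.75), H3-O2 at 1.00 Å (0.72), O3-H3 at 1.63 Å (0.14), O3-O9 at 2.39 Å (0.02).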